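Which bonds change in the step `CC(C)O[C-:1]([CH:4]=[CH2:7])[N+:8]#[C:6]C>>CC(C)O[C:1]1=[CH:4][CH2:7][C:6](C)=[N:8]1`, and what does the calculation give for its barrier? C1 of the reactant bears three groups: an isopropoxy group bound through its oxygen, a vinyl group with C4 as its inner carbon and C7 as its methylene end, and the nitrogen N8. C1 carries the formal negative charge and N8 the formal positive charge. N8 is triply bonded to C6, and C6 bears a methyl group. C4 bears one hydrogen and C7 two, and neither bears any other substituent.

The step drawn here, read from left to right, is a 1,5-electrocyclisation of a C-vinyl nitrile ylide.

The reacting atoms form an open chain of five: C7, C4, C1, N8, C6. The isopropoxy group stands on the middle atom of that chain, the methyl group on the end atom C6, and the other end atom C7 is unsubstituted. The two ends of the chain are unbonded in the reactant. C6-C7 forms, and it is the only new bond of the step. C4-C7 drops to a single bond, and C1-C4 rises to a double bond. No drawn bond breaks, and no atom leaves the molecule. The product is a neutral five-membered ring of four carbons and one nitrogen, with no formal charges: C1 bears the isopropoxy group and a double bond to C4, C6 bears the methyl group and a double bond to N8, and C7 is a ring methylene between C4 and C6.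

Geometries from B3LYP-D3(BJ)/def2-SVP; on them electronic energies in the gas phase, barriers from the reactant at its lowest located minimum. 11.2 kcal/mol at B3LYP/def2-SVP, 10.3 kcal/mol at B3LYP-D3(BJ)/def2-SVP: this step's barrier moves by -0.9 kcal/mol between the two. In its class, 65 steps computed alike, the same change comes to -0.8 kcal/mol in the median and to between -1.4 kcal/mol and -0.2 kcal/mol in eight of ten: this step lies inside that span. The barrier at B3LYP/def2-SVP with the class's median added came within 0.6 kcal/mol of the barrier at B3LYP-D3(BJ)/def2-SVP in eight of ten or more of these steps: allow for as much on a next step of the class. For this step too the sum came within the allowance: 10.4 kcal/mol, 0.1 kcal/mol from its barrier at B3LYP-D3(BJ)/def2-SVP; without the median added the miss is 0.9 kcal/mol; this step is itself among the 65 steps counted.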